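Which bonds have to be made and broken in `C[C:6](=O)[C@@:3]1(C)[CH:4]=[CH:1][C:7](c2ccco2)=[CH:5]1>>C[C:6](=O)[C@H:5]1[C:3](C)=[CH:4][CH:1]=[C:7]1c1ccco1`, what sits at the reacting atoms, and what barrier does the step have? C6-C5 has to form and C6-C3 has to break. The step drawn here, read from left to right, is a [1,5]-sigmatropic shift of an acyl group around a cyclopentadiene ring.

The reactant is a five-membered carbon ring running C3, C4, C1, C7, C5 and back to C3. C3 is its one saturated ring atom. It bears a methyl group and an acetyl group and no hydrogen, and the carbonyl carbon of that acetyl group is C6. The ring holds two double bonds, one between C4 and C1 and one between C7 and C5. C4, C1 and C5 each bear one hydrogen. C7 bears a furan ring, joined through the furan carbon next to the furan oxygen. C5 is a direct neighbour of C3 in the ring, so the acetyl group passes between two adjacent ring atoms. At C6 the oxygen and the methyl group stay in place, and the ring partner of C6 changes from C3 to C5. C1-C4 drops to a single bond and C5-C7 drops to a single bond. C3-C4 rises to a double bond and C7-C1 rises to a double bond. In the product the saturated ring atom is C5, which bears the acetyl group and its hydrogen. C3 is now a doubly bonded ring carbon bearing the methyl group, and C7 keeps the furan ring, none of whose bonds changes. The one stereocentre of the reactant is C3, and that of the product is C5.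

Both barriers are electronic energies in the gas phase, counted from the reactant at its lowest located minimum, on geometries from B3LYP-D3(BJ)/def2-SVP. This step's barrier is 19.8 kcal/mol at M06-2X/def2-TZVP and 21.6 kcal/mol at ωB97M-V/def2-TZVP: it moves by +1.8 kcal/mol. Over 136 steps of the class, computed alike, that change has a median of +1.6 kcal/mol; its middle eight tenths run from +1.2 kcal/mol to +1.9 kcal/mol: this step lies inside that span. A next step of this class computed alike: its barrier at M06-2X/def2-TZVP plus the class's median, give or take 0.4 kcal/mol, is what to expect at ωB97M-V/def2-TZVP: it held in eight of ten or more of these steps. For this step the sum is 21.4 kcal/mol and the barrier at ωB97M-V/def2-TZVP 21.6 kcal/mol: 0.2 kcal/mol apart, within the allowance; without the median added the miss is 1.8 kcal/mol; this step is itself among the 136 steps counted.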